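`C=[C:4]=[C:8]([C-:2]=[NH2+:6])[C:1](=C)N`

Look at the ring of three atoms in which the bonds change: C1, C2 and C8, the reacting atoms at the saddle point. Here is the reactant with its labels, `C=[C:4]=[C:8]([C-:2]=[NH2+:6])[C:1](=C)N`. What hangs on C8? Three carbon neighbours: C4 of the cumulated chain, C2, which bears a formal negative charge and is drawn with a double bond to the positively charged N6, and C1, the carbon of the aminovinyl group. Now the product, `C=[C:4]=[C:8]=[C:2]([C:1](=C)N)[NH2:6]`. Where has the aminovinyl group gone? It sits on C2. So C2-C1 forms and C1-C8 breaks, a shift of one group from a carbon to its neighbour. What else do the drawings show? C2-N6 drops to a single bond, C2-C8 rises to a double bond, and both formal charges are gone.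

You see one reaction step, with one saddle point and a minimum on either side, all three optimised at a single level; every other level is a single point on those structures. Two things are open. How high is the climb, and how does the number move when the level changes?

Before any energy, the convention: the level is B3LYP-D3(BJ)/def2-SVP in the gas phase and the energies are given in electronic energy, unless something else is named; a barrier is counted from the minimum at the reactant end of the path.

Take the barriers, level by level. Over the three levels, the barrier in electronic energy above the minimum at the reactant end of the path in the gas phase, always with the saddle point and the minima on both sides as optimised at B3LYP-D3(BJ)/def2-SVP, comes to 34.9 kcal/mol at B3LYP-D3(BJ)/def2-SVP, 34.1 kcal/mol at B3LYP/def2-SVP and 36.4 kcal/mol at M06-2X/def2-TZVP.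

And the reaction energies? At the level of the geometries the step has a -29.8 kcal/mol reaction energy in electronic energy between the minima at the two ends of the path at B3LYP-D3(BJ)/def2-SVP in the gas phase. The single points then give a -30.5 kcal/mol reaction energy in electronic energy between the minima at the two ends of the path at B3LYP/def2-SVP//B3LYP-D3(BJ)/def2-SVP in the gas phase. The third level gives a -27.6 kcal/mol reaction energy in electronic energy between the minima at the two ends of the path at M06-2X/def2-TZVP//B3LYP-D3(BJ)/def2-SVP in the gas phase.

Now set each single point beside the level of the geometries, in the same order. For the barrier, in electronic energy in the gas phase, the change from B3LYP-D3(BJ)/def2-SVP to B3LYP/def2-SVP//B3LYP-D3(BJ)/def2-SVP moves the barrier, counted from the minimum at the reactant end of the path, by 0.8 kcal/mol, which counts as about the same. And for the remaining level, in electronic energy in the gas phase, the change from B3LYP-D3(BJ)/def2-SVP to M06-2X/def2-TZVP//B3LYP-D3(BJ)/def2-SVP raises the barrier, counted from the minimum at the reactant end of the path, by 1.5 kcal/mol.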